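Which bonds change in `C/[N+:10]([CH2-:4])=[CH:5]/[C:1](C)=[O:9].CC(C)[C:6]#[CH:2]>>CC(C)[C:6]1=[CH:2][CH2:4][N:10](C)[C@@H:5]1[C:1](C)=[O:9]`, what separates its barriers in two kinds of calculation, where does the step stand in its class, and what is to be allowed for on a next step of that class?

As drawn, from left to right, this step is a 1,3-dipolar cycloaddition of an azomethine ylide to an alkyne.

Two bonds have to be made, C5-C6 and C4-C2, and the drawing shows none broken. C6-C2 is triple in the alkyne and double in the product, and C5-N10 goes from double to single. In the ylide, N10 carries the positive charge and a methyl group; it is doubly bonded to C5 and singly bonded to C4, a methylene end with the negative charge. C5 bears one hydrogen and an acetyl group, whose carbonyl carbon is C1 and whose oxygen is O9. The alkyne is terminal: C2 bears one hydrogen, and C6 bears an isopropyl group. C5 joins the substituted alkyne carbon, and C4 joins the terminal one. New in the product is a five-membered ring of N10, C5, C6, C2 and C4. Its nitrogen is a neutral amine, C4 is a ring methylene, and C5 is a stereocentre.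

Geometries from B3LYP-D3(BJ)/def2-SVP; on them electronic energies in the gas phase, barriers from the separated molecules. Between B3LYP/def2-SVP and B3LYP-D3(BJ)/def2-SVP this step's barrier moves by -9.5 kcal/mol: from 12.5 kcal/mol to 3.0 kcal/mol. Eight of ten of the 209 steps of its class computed alike show a move between -10.0 kcal/mol and -6.9 kcal/mol, with a median of -8.3 kcal/mol: this step lies inside that span. The barrier at B3LYP-D3(BJ)/def2-SVP of a next step computed alike is estimated by its barrier at B3LYP/def2-SVP with the class's median added, give or take 1.7 kcal/mol: eight of ten or more of the counted steps lay inside. The bare distance between this step's two barriers is 9.5 kcal/mol; once the median is added the distance is 1.2 kcal/mol (the sum: 4.2 kcal/mol): within the allowance. This step belongs to the 209 steps counted.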